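The forecaster thought first of what the five-membered ring would have to give up. In `N[c:8]1[cH:3][n:1][cH:7][n:2]1N` the atoms C8, C3, N1, C7 and N2 make up that ring, with one amino group on C8 and another on N2. In `N/[C:8]([C@@H:3]1[N:1]=[CH:7]1)=[N:2]\N` a three-membered ring of C3, N1 and C7 remains, and C3 carries the fragment built from C8 and N2. The bond N2-C7 breaks and the bond C7-C3 forms.

The forecaster reasoned that the reactant ring enjoys a delocalised stabilisation which the product would give up entirely. It reasoned that the two amino groups feed electron density into the ring, and it thought that this should leave the ring reluctant to open. The forecaster judged that the small unsaturated ring of the product would be costly, and that the two carbon-nitrogen double bonds of the product could not pay for it. From this it expected a step that costs much energy and a barrier beyond ordinary thermal reach. The forecaster argued that the transition state of so costly a step should be late. The forecaster pictured C7 close to C3 there and expected it to stand well apart from N2.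

What has to be known before anything else? The geometry of the saddle point, where the reacting atoms form a ring of four atoms. How close has C7 come to C3? The optimised structure shows a C7-C3 distance of 1.74 Å at the transition state, against a C7-C3 distance of 1.45 Å at the product end of the path. On this contact, the blind forecast of 1.95 Å for C7-C3 at the transition state was 0.21 Å too long.

How much has the other bond stretched? It begins with an N2-C7 distance of 1.39 Å at the reactant end of the path, and the saddle point has an N2-C7 distance of 1.66 Å at the transition state. The forecast of 2.10 Å for N2-C7 was 0.44 Å too long.

Which motion carries the molecule over the top? The saddle point has a single imaginary frequency of 648i cm-1, and C7-C3 makes up 93% of the stretching of the two forming and breaking bonds in the imaginary mode.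

Lengths alone do not say how much bonding has changed hands, and a convention is needed for that: charges are IAO charges and bond orders are Wiberg bond orders in the IAO basis, at B3LYP-D3(BJ)/def2-SVP. The analysis assigns a bond order of 0.50 for C7-C3 at the transition state and a bond order of 0.68 for N2-C7. Counted as progress, on average the two forming and breaking bonds stand at 45% of their change in bond order. As to where the saddle point lies between the two ends, the blind forecast that the transition state would be late does not hold: the transition state is central.

How high is the climb, and counted from where? The convention comes before the number: barriers are counted from the minimum at the reactant end of the path; unless something else is named they are given in electronic energy, in the gas phase, at ωB97M-V/def2-TZVP//B3LYP-D3(BJ)/def2-SVP. The two ends of the path are separated by a 41.8 kcal/mol reaction energy in electronic energy between the minima at the two ends of the path at ωB97M-V/def2-TZVP//B3LYP-D3(BJ)/def2-SVP in the gas phase. For the ring contraction itself the calculation gives an 89.9 kcal/mol barrier in electronic energy above the minimum at the reactant end of the path at ωB97M-V/def2-TZVP//B3LYP-D3(BJ)/def2-SVP in the gas phase. Set against that height, the blind forecast of 70.0 kcal/mol for the barrier in electronic energy above the minimum at the reactant end of the path at ωB97M-V/def2-TZVP//B3LYP-D3(BJ)/def2-SVP in the gas phase was 19.9 kcal/mol too low.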